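Bonds to make and break in `CC/[CH:5]=[N+:6](/C)[CH2-:2].CO/[CH:3]=[CH:4]/C>>CC[C@@H:5]1[N:6](C)[CH2:2][C@@H:3](OC)[C@@H:4]1C`: C5-C4 and C2-C3 form, and none breaks outright. The step drawn here, read from left to right, is a 1,3-dipolar cycloaddition of an azomethine ylide to an alkene. On the ylide side, N6 stands between C5 and C2, and it holds a methyl group and the formal positive charge. C5 is double-bonded to N6 and holds an ethyl group and one hydrogen; C2 is a methylene end with the formal negative charge. On the alkene side, C3 holds a methoxy group and C4 a methyl group, with one hydrogen each, and the two groups are trans across the double bond. Note the pairing: C5-C4 joins the ethyl-bearing carbon to the methyl-bearing one, and C2-C3 joins the methylene end to the methoxy-bearing one. C5-N6 drops to a single bond, and C4-C3 drops to a single bond. The product is a five-membered ring with no formal charges, and C5, C3 and C4 are stereocentres as drawn. The transition state is exo, with the methyl group on C4 as the reference group. Barriers are heights above the separated molecules; every structure stays as optimised in the gas phase; a solvent model changes the energy alone; all barriers rest on electronic energies from B3LYP-D3(BJ)/def2-SVP. For this step the calculation gives a barrier of 3.0 kcal/mol in the gas phase and of 5.1 kcal/mol in a conductor-like polarizable continuum model of acetonitrile, and the shift is +2.1 kcal/mol. Looking at all 168 counted steps of this class, the same change of medium shifts the barrier by +2.4 kcal/mol in the median, and by +1.6 kcal/mol to +3.5 kcal/mol in eight of ten; this step is one of the counted; it lies within that span. Turning to a further step of this class, add 2.4 kcal/mol to the value in the gas phase, and the result estimates that step's barrier in the conductor-like model of acetonitrile; that estimate has a margin of 1.1 kcal/mol, the span's greatest distance from the median; the margin is on the shift alone, not on how true the continuum model is. For the step at hand, 3.0 kcal/mol plus 2.4 kcal/mol gives 5.4 kcal/mol, and the calculation in the conductor-like model of acetonitrile has 5.1 kcal/mol; the two lie 0.3 kcal/mol apart, inside the margin; had nothing been added, 2.1 kcal/mol would lie between the two.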